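Bonds to make and break in `FC(F)(F)Oc1cc[c:7]([N:1]=[N+:5]=[N-:4])[n:2]n1>>FC(F)(F)Oc1cc[c:7]2[n:1][n:5][n:4][n:2]2n1`: N2-N4 is the single new bond, and the list of breaks is empty. As drawn, from left to right, this step is an azide-tetrazole ring closure. The reactant, `[N-:4]=[N+:5]=[N:1][c:7]1ccc(OC(F)(F)F)n[n:2]1`, is a pyridazine, a six-membered ring with two adjacent nitrogens, one of which is N2. C7 is the ring carbon next to N2, and it carries the azide chain through N1, with N5 in the middle and N4 at the free end. As drawn, N5 has a formal plus charge and N4 a formal minus charge. The ring carbon across from C7 carries the trifluoromethoxy group through its oxygen. The product, `FC(F)(F)Oc1cc[c:7]2[n:1][n:5][n:4][n:2]2n1`, is a fused bicycle in which the six-membered ring shares its C7-N2 edge with a five-membered ring of one carbon and four nitrogens: C7, N1, N5, N4 and N2. N2-N4 closes this ring, and N2 now has three neighbours: C7, N4 and the other nitrogen of the six-membered ring. The formal charges of the azide are gone from the drawing. C7-N1, drawn single in the reactant, gains double-bond character in the new ring. N1-N5 and N5-N4, both drawn double in the azide, become bonds of the five-membered ring, with N1-N5 losing double-bond character. The energies are electronic, in the gas phase; each reaction energy is taken between the reactant and the product, each at its lowest located minimum; only the level of the energy changes: the geometries are those of B3LYP-D3(BJ)/def2-SVP. The reaction energy of this step is -3.0 kcal/mol at B3LYP/def2-SVP, -3.7 kcal/mol at B3LYP-D3(BJ)/def2-SVP; that is a shift of -0.7 kcal/mol. Over 401 counted steps of this class, the same change of level shifts the reaction energy by -0.8 kcal/mol in the median, by -1.2 kcal/mol to -0.3 kcal/mol in eight of ten; among those counted, this step lies inside that span. For a further step in this class, take 0.8 kcal/mol off its reaction energy at B3LYP/def2-SVP to estimate the one at B3LYP-D3(BJ)/def2-SVP, usually to within 0.5 kcal/mol (how far the span above reaches from its median); the margin is on the shift between the two levels alone, not on how accurate either level is. Applied to this step, the rule turns -3.0 kcal/mol into -3.8 kcal/mol (less 0.8 kcal/mol), against -3.7 kcal/mol at B3LYP-D3(BJ)/def2-SVP, 0.1 kcal/mol away, inside the margin.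

How often such an estimate holds was counted on some computed cases of the class; for further cases it may hold less often.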